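Two bonds have to be broken in `C[C@H:3]1[CH:1]=[C:8](c2ccco2)[CH2:7][C:9](=O)[O:6]1>>C/[CH:3]=[CH:1]\[C:8](c1ccco1)=[CH2:7].O=[C:9]=[O:6]`, C7-C9 and C3-O6. As drawn, from left to right, this step is a retro-hetero-Diels-Alder loss of carbon dioxide from a 3,6-dihydro-2-pyranone to a diene. The reactant `C[C@H:3]1[CH:1]=[C:8](c2ccco2)[CH2:7][C:9](=O)[O:6]1` is a six-membered ring of five carbons and one oxygen, running O6, C9, C7, C8, C1, C3 and back to O6. C9 is the carbonyl carbon of the cyclic ester: it is bonded to the ring oxygen O6 and carries a second oxygen outside the ring. C7 is a methylene carbon between C9 and C8. C8 carries a furan ring, attached through the furan carbon next to the furan oxygen, and is doubly bonded to C1, which bears one hydrogen. C3, bonded to both C1 and O6, bears a methyl group and one hydrogen, and it is the one stereocentre drawn. The two bonds to be broken lie on either side of the O6-C9 bond. Their loss divides the ring into two fragments: C9 with O6, and the four-carbon chain C7, C8, C1, C3. Within the chain, C7-C8 rises to a double bond. C1-C3 rises to a double bond as well. C8-C1 drops to a single bond. In the other fragment, O6-C9 rises to a double bond. No bond appears between atoms that are unbonded in the reactant, and the furan ring has no bond on the list of changes. The products are the open-chain diene `[CH2:7]=[C:8](/[CH:1]=[CH:3]\C)c1ccco1` and carbon dioxide, `O=[C:9]=[O:6]`. The diene has a terminal methylene at C7, the furan ring on C8, and a methyl group on C3 that stands cis to C8 as drawn; C3 is a stereocentre no longer. In carbon dioxide, C9 bears two doubly bonded oxygens. Counted from the reactant at its lowest located minimum; in this class one molecule passes through the saddle point; all at B3LYP-D3(BJ)/def2-SVP, geometries and harmonic frequencies too, as an ideal gas at 298.15 K and 1 atm. From electronic to Gibbs free energy a barrier adds three changes: zero-point energy, thermal enthalpy, and entropy times minus the temperature. In electronic energy 40.7 kcal/mol, in free energy 38.6 kcal/mol: this reaction's correction comes to -2.1 kcal/mol. 491 reactions counted for the class: a median correction of -2.2 kcal/mol, four in five between -2.9 kcal/mol and -1.4 kcal/mol; here it lies inside that range. A margin of 0.8 kcal/mol around the electronic barrier less 2.2 kcal/mol took in at least four in five of these reactions: keep it for a further reaction. Here: 40.7 kcal/mol less 2.2 kcal/mol leaves 38.5 kcal/mol, against 38.6 kcal/mol computed: 0.1 kcal/mol apart, inside the margin. B3LYP-D3(BJ)/def2-SVP puts this step's electronic barrier too low: on the same geometries ωB97M-V/def2-TZVP gives 48.0 kcal/mol.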